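The task is to follow the step `[CH:2]#[N+:4][S-:6].COc1ccc(C[C:1]#[CH:3])cc1>>COc1ccc(C[c:1]2[cH:2][n:4][s:6][cH:3]2)cc1` along its path, from the reactant end to the product end, and to place its transition state and its barrier.

At the reactant end there are two separate molecules, `[CH:2]#[N+:4][S-:6]` and `COc1ccc(C[C:1]#[CH:3])cc1`. In the first, a chain of three atoms runs from C2 through N4 to S6: C2 carries one hydrogen and is triply bonded to N4, N4 bears the formal positive charge, and S6 at the other terminus bears the formal negative charge. In the second, C1 and C3 are joined by a triple bond. C3 carries one hydrogen, and C1 carries a methylene group, which links it to a benzene ring with a methoxy group in the para position. At this end C2 and C1 belong to different molecules, as do S6 and C3.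

The product is `COc1ccc(C[c:1]2[cH:2][n:4][s:6][cH:3]2)cc1`. Its ring has five members, and the methylene group, the benzene ring and the methoxy group stand outside that ring. Reading round the ring, C1 is bonded to C2, C2 to N4, N4 to S6, S6 to C3, and C3 back to C1. Two bonds form, C2-C1 and S6-C3.

As drawn, from left to right, this step is a 1,3-dipolar cycloaddition of a nitrile sulfide to an alkyne.

Still open are the place of the transition state on the path, the height of the barrier and the way that transition state is classed. Energies and bond orders enter from here on. Unless something else is named, an energy here is an electronic energy at B3LYP-D3(BJ)/def2-SVP in the gas phase and a barrier is counted from the complex of the two partners. The bond orders are of Wiberg's kind, in the IAO basis.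

Where does the transition state lie on the path? 19% of the stretch of the path in which the bonds change lies before the transition state. For the pairs C2-C1 and S6-C3, 19% into the stretch of the path in which the bonds change, the electronic energy at B3LYP-D3(BJ)/def2-SVP in the gas phase stands at 14.0 kcal/mol above the complex of the two partners; C2-C1 is 2.24 Å long (bond order 0.25), S6-C3 is 2.84 Å long (0.22).

How high is the barrier? The calculation finds a barrier of 14.0 kcal/mol in electronic energy above the complex of the two partners at B3LYP-D3(BJ)/def2-SVP in the gas phase. Beside it stands a barrier of 17.3 kcal/mol in electronic energy above the complex of the two partners at ωB97M-V/def2-TZVP//B3LYP-D3(BJ)/def2-SVP in the gas phase.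

Is this transition state early or late? Early or late is judged here by the bond orders: on average the two forming bonds have come 19% of their way at the transition state (early under 40%, late over 60%), which makes it early; the place on the way, in per cent of the stretch, is a second measure. Along the path the bonds change in one stage.

Then, for C2-C1 and S6-C3, 100% into the stretch of the path in which the bonds change, the electronic energy at B3LYP-D3(BJ)/def2-SVP in the gas phase stands at 66.2 kcal/mol below the complex of the two partners; C2-C1 is 1.44 Å long (bond order 1.19), S6-C3 is 1.87 Å long (1.12). The path goes on beyond the point at 100% of that stretch: the energy there is still 9.6 kcal/mol above the minimum at the product end of the path. The step as a whole comes to a reaction energy of -75.8 kcal/mol in electronic energy between the minima at the two ends of the path at B3LYP-D3(BJ)/def2-SVP in the gas phase.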